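`C/[CH:6]=[CH:1]/[CH:4]=[CH:2]/CO.CNC(=O)[CH:9]=[CH2:3]`

Two bonds have to be made, C6-C3 and C2-C9, and I write the step down in full: `C/[CH:6]=[CH:1]/[CH:4]=[CH:2]/CO.CNC(=O)[CH:9]=[CH2:3]>>CNC(=O)[C@@H:9]1[C@H:2](CO)[CH:4]=[CH:1][C@H:6](C)[CH2:3]1`. As drawn, from left to right, this step is a Diels-Alder reaction. I go through the rest of the drawing. C6-C1 drops to a single bond, C4-C2 drops to a single bond, and C3-C9 drops to a single bond. C1-C4 rises to a double bond. The new ring has six carbons, in the sequence C9, C2, C4, C1, C6, C3. The methyl group stays on C6, the hydroxymethyl group on C2, and the methylcarbamoyl group on C9.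

Now the geometry. The saddle point and the minima on both sides were optimised at B3LYP-D3(BJ)/def2-SVP. Every other level I use is a single point on those geometries. At the saddle point the reacting atoms form a ring of six atoms, and the shape is endo. Three questions are open. How high is the barrier at each level? What does each level give for the reaction energy? How far does each barrier stand from the one at the geometry's own level?

I begin at that level. Unless something else is named, barriers are counted from the separated molecules and given in electronic energy, in the gas phase, at B3LYP-D3(BJ)/def2-SVP. The calculation gives a barrier of 6.9 kcal/mol above the separated molecules, in electronic energy at B3LYP-D3(BJ)/def2-SVP in the gas phase. For the two ends of the step I note a reaction energy that comes to -47.1 kcal/mol between the separate, relaxed molecules of the two sides, in electronic energy at B3LYP-D3(BJ)/def2-SVP in the gas phase.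

I take the basis sets one after another. B3LYP-D3(BJ)/6-31G(d) comes next. This single point yields a barrier of 7.0 kcal/mol above the separated molecules, in electronic energy at B3LYP-D3(BJ)/6-31G(d)//B3LYP-D3(BJ)/def2-SVP in the gas phase. Beside it I write a reaction energy that comes to -46.5 kcal/mol between the separate, relaxed molecules of the two sides, in electronic energy at B3LYP-D3(BJ)/6-31G(d)//B3LYP-D3(BJ)/def2-SVP in the gas phase. With B3LYP-D3(BJ)/def2-SVP as the reference, B3LYP-D3(BJ)/6-31G(d)//B3LYP-D3(BJ)/def2-SVP moves the barrier, counted from the separated molecules, by no more than 0.1 kcal/mol, in electronic energy in the gas phase: the two values count as about the same.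

On to B3LYP-D3(BJ)/def2-TZVP. Here I get a barrier of 13.0 kcal/mol above the separated molecules, in electronic energy at B3LYP-D3(BJ)/def2-TZVP//B3LYP-D3(BJ)/def2-SVP in the gas phase. The two ends of the step now stand at a reaction energy that comes to -37.5 kcal/mol between the separate, relaxed molecules of the two sides, in electronic energy at B3LYP-D3(BJ)/def2-TZVP//B3LYP-D3(BJ)/def2-SVP in the gas phase. With B3LYP-D3(BJ)/def2-SVP as the reference, B3LYP-D3(BJ)/def2-TZVP//B3LYP-D3(BJ)/def2-SVP gives a barrier, counted from the separated molecules, that is 6.1 kcal/mol higher, in electronic energy in the gas phase.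

I turn to B3LYP/def2-SVP. The same saddle point now carries a barrier of 20.2 kcal/mol above the separated molecules, in electronic energy at B3LYP/def2-SVP//B3LYP-D3(BJ)/def2-SVP in the gas phase. I set down a reaction energy that comes to -36.0 kcal/mol between the separate, relaxed molecules of the two sides, in electronic energy at B3LYP/def2-SVP//B3LYP-D3(BJ)/def2-SVP in the gas phase. With B3LYP-D3(BJ)/def2-SVP as the reference, B3LYP/def2-SVP//B3LYP-D3(BJ)/def2-SVP gives a barrier, counted from the separated molecules, that is 13.3 kcal/mol higher, in electronic energy in the gas phase.

Then I change the functional, with PBE0-D3(BJ)/def2-TZVP. This single point yields a barrier of 10.4 kcal/mol above the separated molecules, in electronic energy at PBE0-D3(BJ)/def2-TZVP//B3LYP-D3(BJ)/def2-SVP in the gas phase. Next to it I note a reaction energy that comes to -48.6 kcal/mol between the separate, relaxed molecules of the two sides, in electronic energy at PBE0-D3(BJ)/def2-TZVP//B3LYP-D3(BJ)/def2-SVP in the gas phase. With B3LYP-D3(BJ)/def2-SVP as the reference, PBE0-D3(BJ)/def2-TZVP//B3LYP-D3(BJ)/def2-SVP gives a barrier, counted from the separated molecules, that is 3.5 kcal/mol higher, in electronic energy in the gas phase.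

One level remains, ωB97X-D/def2-SVP. Its single point gives a barrier of 11.3 kcal/mol above the separated molecules, in electronic energy at ωB97X-D/def2-SVP//B3LYP-D3(BJ)/def2-SVP in the gas phase. For the ends of the step I write a reaction energy that comes to -54.6 kcal/mol between the separate, relaxed molecules of the two sides, in electronic energy at ωB97X-D/def2-SVP//B3LYP-D3(BJ)/def2-SVP in the gas phase. With B3LYP-D3(BJ)/def2-SVP as the reference, ωB97X-D/def2-SVP//B3LYP-D3(BJ)/def2-SVP gives a barrier, counted from the separated molecules, that is 4.4 kcal/mol higher, in electronic energy in the gas phase.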